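`C[CH:2]=[N+:4]=[N-:7].CS(=O)(=O)[C:3]#[N:5]>>CS(=O)(=O)[C:3]1=[N:5][N:7]=[N:4][C@@H:2]1C`

`C[CH:2]=[N+:4]=[N-:7].O=S(=O)(c1ccc(Cl)cc1)[C:3]#[N:5]>>C[C@@H:2]1[N:4]=[N:7][N:5]=[C:3]1S(=O)(=O)c1ccc(Cl)cc1`

Taken from left to right as drawn, the one reaction is a 1,3-dipolar cycloaddition of a diazo compound to a cyano group and so is the other.

Both reactions have the same diazo compound on the left-hand side, `C[CH:2]=[N+:4]=[N-:7]`: C2 carries a hydrogen and a methyl group and is doubly bonded to N4, N4 bears the positive formal charge and is doubly bonded to N7, and N7 bears the negative formal charge. Its partner on the left-hand side is a sulfonyl cyanide, `CS(=O)(=O)[C:3]#[N:5]` in the methyl member and `O=S(=O)(c1ccc(Cl)cc1)[C:3]#[N:5]` in the 4-chlorophenyl member, with the sulfonyl group on C3 and a triple bond C3-N5. The right-hand side holds one molecule, `CS(=O)(=O)[C:3]1=[N:5][N:7]=[N:4][C@@H:2]1C` in the methyl member and `C[C@@H:2]1[N:4]=[N:7][N:5]=[C:3]1S(=O)(=O)c1ccc(Cl)cc1` in the 4-chlorophenyl member. Each has a five-membered ring, running C2, N4, N7, N5, C3 and back to C2, and carries no formal charges. The right-hand side has two new single bonds, C2-C3 and N7-N5. No bond between the labelled atoms is gone altogether: C2-N4 drops to a single bond, and C3-N5, triple on the left-hand side, is double on the right-hand side. The one changed group is the substituent on sulfur: a methyl group in the methyl member, a 4-chlorophenyl group in the 4-chlorophenyl member. On both sides of each reaction, that sulfur is bonded to C3 and stands between the changed group and C3, an atom whose bonds change.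

Lower means more negative or less positive, and a lower member is named only where the two differ by more than 1.0 kcal/mol; at neither level is a structure relaxed again: reactants and products stand as optimised at B3LYP-D3(BJ)/def2-SVP; the reaction energies compared are electronic ones, for the gas phase; for both members the reaction energy is taken between the separate, relaxed molecules of the two sides, right-hand side less left-hand side.

The reaction energies at M06-2X/def2-TZVP are -24.8 kcal/mol (the methyl member) and -23.5 kcal/mol (the 4-chlorophenyl member); the two differ by 1.3 kcal/mol, with the methyl member the lower.

At ωB97M-V/def2-TZVP the methyl member shows a reaction energy of -28.6 kcal/mol, the 4-chlorophenyl member one of -27.6 kcal/mol: too close to call, the difference being 1.0 kcal/mol.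

The 4-chlorophenyl member's reaction energy less the methyl member's equals the energy of an exchange on paper, in which the 4-chlorophenyl member's reaction runs forwards and the methyl member's backwards.

The methyl member's reaction energy shifts by -3.8 kcal/mol between M06-2X/def2-TZVP and ωB97M-V/def2-TZVP; the 4-chlorophenyl member's shifts by -4.1 kcal/mol; the difference reads +1.3 kcal/mol at M06-2X/def2-TZVP and +1.0 kcal/mol at ωB97M-V/def2-TZVP and so changes by 0.3 kcal/mol.

For 47 pairs from 39 reactions of the class, a reaction energy shifts by 4.2 kcal/mol in the median, a difference by 0.4 kcal/mol (sizes only); eight in ten differences change by 0.7 kcal/mol at most; for the 37 pairs that can be ranked at M06-2X/def2-TZVP, the ranking at ωB97M-V/def2-TZVP is the same in 33, reversed in none and too close to call in 4; that count includes this pair.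

For one more pair from the class, no correction is applied: the difference at M06-2X/def2-TZVP is taken over at ωB97M-V/def2-TZVP, and eight times out of ten that misses by 0.7 kcal/mol or less; the lower member stays the lower in 33 of 37 pairs that can be ranked; single reaction energies are shifted at least twice as much, 4.2 kcal/mol against 0.4 kcal/mol in the median; the counts compare one setting with the other and give no verdict on either level.

This pair: a change of 0.3 kcal/mol in the difference, within the 0.7 kcal/mol that covers eight pairs in ten; the ranking that can be given at M06-2X/def2-TZVP, with the methyl member lower, is too close to call at ωB97M-V/def2-TZVP.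

How often such an estimate holds was counted on some computed cases of the class; for further cases it may hold less often.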